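I begin with the drawing. `Cn1c([C:7](C)=[O:1])nc2cc(Cl)ccc21.[FeH2:9]<-1<-2(<-[C-]#[O+])<-[P:6](CC[NH:4]1CC[P:3]2(C)C)(C)C>>Cn1c([C@H:7](C)[O-:1])nc2cc(Cl)ccc21.[FeH+:9]<-1<-2(<-[NH:4](CC[P:6]2(C)C)CC[P:3]1(C)C)<-[C-]#[O+]`. I start at the chlorine on the benzene ring. I walk across the ring fusion into the imidazole part. That ring has a pair of nitrogens. A methyl sits on the first nitrogen, and the second carries no group. The ring carbon between them holds C7. C7 carries a methyl and O1, and the C7-O1 link is a ketone. That ends the organic partner, and I jump to the metal. In the starting complex Fe9 bears carbon monoxide and an amine pincer with two dimethylphosphino arms. I trace the pincer. N4 holds H4, and an ethylene bridge runs from N4 to each phosphorus, P3 and P6. Each bridge closes a chelate ring through Fe9. Fe9 also holds H9a and H9b, both as hydrides. What happens here is the shift of a hydride from a pincer complex of iron to a carbonyl group, as far as the ion pair. In the drawing C7-H9b forms, and Fe9-H9b breaks. Geometries and energies were computed with OrbMol v2 (a neural network potential).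

In the end drawing, O1 carries a negative charge and Fe9 a positive charge. C7 has a marked configuration there. Now I ask what the drawing leaves open. How far has H9b travelled at the top of the climb? Does H4 leave N4? Does H9b lose all contact with Fe9? Which spin state applies? What does the climb cost, and where does the end lie? Is anything left out of those energies?

I take the partners first. At the start the two molecules make up one complex. No bond lengths are given for the start and the end, as too few were checked. Then I follow H9b. C7-H9b comes to 1.63 Å at the saddle. Fe9-H9b is 1.65 Å in the transition structure. I turn to the ketone and the amine. O1-C7 reads 1.25 Å in the transition structure. N4-H4 comes to 1.02 Å at the saddle point. O1···H4 is 2.09 Å at the saddle. Then I read the contacts that stay on the metal. Fe9-N4 is 2.06 Å at the transition state. At the transition state Fe9-P3 measures 2.18 Å. Fe9-P6 is 2.19 Å at the transition state. Fe9-H9a comes to 1.55 Å in the transition structure. I walk on to the final structure. At the end H9b still bridges to Fe9, though no bond is drawn. H4 stays on N4, and at the end it holds O1 in an ion pair, and its own move was not followed.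

Now I turn to the energies. OrbMol v2 was fitted to ωB97M-V/def2-TZVPD; a small network trained at this level on similar steps corrected its electronic energies. All three points were computed with paired spins, as a singlet. Energies are gas-phase electronic energy, counted from the first minimum. I read off a 6.4 kcal/mol barrier. The start is one located arrangement of the partners, in one conformer, which need not be the lowest. The end lies at -0.4 kcal/mol against the start, which counts as level. Electronic energies contain no zero-point energy, and a hydrogen moves in this step.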